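`CC[C:7]#[N+:1][CH2-:9].C[C:2]([N+](=O)[O-])=[CH2:8]`

C7-C2 forms, C9-C8 forms, and C2-C8 drops to a single bond: that is the bookkeeping a synthetic chemist writes down for `CC[C:7]#[N+:1][CH2-:9].C[C:2]([N+](=O)[O-])=[CH2:8]>>CC[C:7]1=[N:1][CH2:9][CH2:8][C@@:2]1(C)[N+](=O)[O-]`. Both new bonds join carbon to carbon, and both form in the same step.

Take the reagents one at a time. The first is `[CH2-][N+]#CCC`, labelled `CC[C:7]#[N+:1][CH2-:9]`. Read along its backbone: C7 is triple-bonded to N1, and N1 is bonded to C9. N1 carries a formal positive charge and C9 a formal negative charge. C9 is a methylene end with two hydrogens and nothing else on it. C7 carries an ethyl group, the one substituent on this reagent.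

The second reagent is `C=C(C)[N+](=O)[O-]`, labelled `C[C:2]([N+](=O)[O-])=[CH2:8]`. Its carbon-carbon double bond runs between C2 and C8. C2 is the substituted end and bears a methyl group and a nitro group. C8 is a plain methylene end with two hydrogens.

Nothing leaves in this reaction. Every atom of both reagents ends up in the product, and no hydrogen changes its carbon.

The product is `CCC1=NCC[C@@]1(C)[N+](=O)[O-]`, and it contains a five-membered ring. With labels it reads `CC[C:7]1=[N:1][CH2:9][CH2:8][C@@:2]1(C)[N+](=O)[O-]`. Walk around the ring from the nitrogen: N1, C9, C8, C2, C7, and back to N1. N1 now has no formal charge and is joined to C7 by a double bond, the one double bond of the ring. The ethyl group stays on C7, directly beside that double bond. C9 and C8 are now two neighbouring methylene groups in the ring. C2 is a ring carbon with four non-hydrogen neighbours: C7, C8, the methyl group and the nitrogen of the nitro group. It is the one stereocentre of the product, and the drawing gives it a defined configuration. The nitro group keeps its formal charges as drawn.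

For this reaction's class there is a card, counted over 36 reactions that we computed ourselves; as drawn, each is a 1,3-dipolar cycloaddition of a nitrile ylide to an alkene, and each has a path that joins its two ends; all of them are computed here along the path that bonds the substituted carbon of the alkene to the nitrile carbon of the dipole, and pair a nitrile ylide with a 1,1-disubstituted alkene or a monosubstituted alkene. Energies are electronic energies at ωB97M-V/def2-TZVP//B3LYP-D3(BJ)/def2-SVP in the gas phase; a barrier counts from the separated molecules. Eight of ten barriers of the card lie between 0.2 kcal/mol and 10.2 kcal/mol; the median is 4.7 kcal/mol. With each member left out in turn, the median of the others misses its barrier by 3.7 kcal/mol on the mean and comes within two kcal/mol for 22% of them. For this reaction the estimate, the median of the other members, is 4.9 kcal/mol. Computed for this reaction itself, the barrier is -1.6 kcal/mol. This barrier lies under the lower end of the span in which eight of ten of the card's barriers lie. The estimate missed by 6.5 kcal/mol, too high; that is larger than the card's mean error of 3.7 kcal/mol. At the saddle point, for C7-C2 eight of ten of the card's reactions have 2.39 Å to 2.56 Å, the card estimates 2.48 Å, and the calculation gives 2.55 Å; for C9-C8 eight of ten of the card's reactions have 2.36 Å to 2.51 Å, the card estimates 2.44 Å, and the calculation gives 2.49 Å. By how far its bonds have changed, this is an early transition state.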